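What sits at the reacting atoms as drawn? In `C[C:7](=O)[NH2:2].C/[N:8]=[CH:1]\N>>C[N:8]([CH:1](N)[C:7](C)=O)[NH2:2]`, C7 of the amide carries a methyl group and a carbonyl oxygen next to N2, which bears two hydrogens, while C1 of the amidine carries one hydrogen and an amino group and N8 carries a methyl group. The steps of one class all share one pattern of changing bonds between the same elements; in this step a carbon-carbon bond forms, a nitrogen-nitrogen bond forms, a carbon-nitrogen bond breaks and a carbon-nitrogen double bond becomes a single bond; the members are steps that start from two molecules, taken from a public data set and computed anew. The class takes in which changing bonds share an atom and leaves out all else in a structure; in size the members go up to 10 non-hydrogen atoms.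

Which molecules are these? One is acetamide, a primary amide with C7 as its carbonyl carbon. The other is an amidine, with C1 and N8 joined by the double bond. Neither molecule holds a ring.

Which bonds change, and between which atoms? C7-N2 breaks, and the nitrogen N2 gains a new partner as N8-N2 forms. C1-C7 forms, and C1-N8 drops to a single bond.

What do the reacting atoms make at the saddle point? There C1, C7, N2 and N8 form a ring of four atoms.

What is new in the product? C1 now bears the acetyl group through C7, beside its hydrogen and amino group, and N8 now bears the amino group N2, beside its methyl group and C1.

Gas phase, electronic energies, barriers from the separated molecules; the geometries come from B3LYP-D3(BJ)/def2-SVP. 87.0 kcal/mol at B3LYP-D3(BJ)/def2-SVP, 92.8 kcal/mol at ωB97M-V/def2-TZVP: this step's barrier moves by +5.8 kcal/mol between the two. That move has a median of +6.7 kcal/mol in its class (44 steps computed alike) and runs from +4.8 kcal/mol to +9.7 kcal/mol in eight of ten: this step lies inside that span. For a next step computed alike expect the barrier at ωB97M-V/def2-TZVP within 3.0 kcal/mol of its barrier at B3LYP-D3(BJ)/def2-SVP plus the class's median: in the class itself that held for eight of ten or more of the steps. With nothing added this step's barriers at B3LYP-D3(BJ)/def2-SVP and at ωB97M-V/def2-TZVP lie 5.8 kcal/mol apart; once the median is added the distance is 0.9 kcal/mol (the sum: 93.7 kcal/mol): within the allowance. This step belongs to the 44 steps counted.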